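Look at what flanks the reacting atoms in the drawing: `O(c1nc(C)c(CC)c([c:7]1)Sc1cc(C)cc(c1)C)C[CH:9]=[CH2:8]>>c1c(cc(C)cc1Sc1[c:7]2c(OC[C@@H:9]2[CH2:8])nc(C)c1CC)C`. The step is a closure of a five-membered ring by an aryl radical onto an allyl group. C7 is a carbon of the pyridine ring and carries an open valence. One neighbour of C7 bears the oxygen of the allyl ether; the other neighbour bears a sulfur, which links to the dimethylphenyl ring. The ethyl and methyl groups stand on the ring carbons beyond that sulfur-bearing carbon, toward the ring nitrogen. From the oxygen the chain runs through a methylene group to C9, and C9 is double-bonded to the terminal C8. C9-C7 forms. C8-C9 drops to a single bond. In the product C9 carries a hydrogen, and the open valence stands on C8, a methylene end hanging off the new ring.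

How long is C9-C7 at the transition state? How far has C8-C9 moved from its drawn double-bond length there? The double bond as drawn shows C8-C9 measuring 1.32 Å at the reactant end of the path. The next picture has a C9-C7 length of 2.31 Å in the transition structure beside C8-C9 of length 1.34 Å at the saddle. Closing the ring gives a C9-C7 separation of 1.52 Å at the path's product end, with C8-C9 at 1.48 Å in the path's last minimum.

Now the energy question: how high does the barrier lie, and where does the step finish? For these, the scale is gas-phase electronic energy, from the path's first minimum. The neural network potential OrbMol v2 gave both geometries and energies. The closure has a barrier of 2.6 kcal/mol. This step carries a reaction energy of -35.0 kcal/mol, between the two end minima. The path started from a single starting conformer. The potential was built to copy ωB97M-V with def2-TZVPD.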